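The reactant `CC(N)[C:9]1(N)[CH2:8][O:3][CH2:7]1` is a saturated four-membered ring of three carbons and one oxygen. C9, across the ring from O3, carries an amino group and a side chain whose carbon bears a methyl group and a second amino group. C7 and C8 are the ring methylene carbons, each bonded to C9 on one side and to O3 on the other. All atoms are neutral as drawn. The reaction as drawn is `CC(N)[C:9]1(N)[CH2:8][O:3][CH2:7]1>>CC(N)[C:9](N)=[CH2:7].[O:3]=[CH2:8]`. A carbon-carbon bond breaks, a carbon-oxygen bond breaks, a carbon-carbon single bond becomes a double bond and a carbon-oxygen single bond becomes a double bond: this step and the other members of its class, steps that start from one molecule, taken from two public data sets and computed anew, share this pattern of bonds. For the class it counts which bonds change and which of them share an atom, nothing else in the molecule; no member has more than 9 non-hydrogen atoms. The step splits the one molecule into two. The bonds C9-C8 and C7-O3 break, and these are opposite edges of the ring, sharing no atom. C9-C7 rises to a double bond, and C8-O3 rises to a double bond. One product, `[CH2:7]=[C:9](N)C(C)N`, is an open chain ending in the methylene carbon C7, and C9 now bears the amino group, the side chain and C7. The other, `[CH2:8]=[O:3]`, is formaldehyde, made of C8 with its two hydrogens and O3. At the saddle point the reacting atoms C7, C8, C9 and O3 form a ring of four atoms. Barriers from the minimum at the reactant end of the path, in electronic energy, in the gas phase, on geometries optimised at B3LYP-D3(BJ)/def2-SVP. 72.3 kcal/mol at M06-2X/def2-TZVP, 70.7 kcal/mol at ωB97M-V/def2-TZVP: this step's barrier moves by -1.6 kcal/mol between the two. Among the 99 steps of its class computed alike the median move is -0.9 kcal/mol; between -1.5 kcal/mol and +0.7 kcal/mol lie eight of ten: this step lies under the lower end of that span. The class moves by -0.9 kcal/mol in the median, by less than its allowance; on a single step the median may help or not; for a next step of this class computed alike, add the class's median to its barrier at M06-2X/def2-TZVP and allow 1.6 kcal/mol either way for the barrier at ωB97M-V/def2-TZVP: of the steps counted, eight of ten or more bear that out. This step's own two misses: 1.6 kcal/mol with nothing added, 0.7 kcal/mol with the median added (71.4 kcal/mol against 70.7 kcal/mol); the second is within the allowance; the allowance is the longer of the span's two sides from the median, so a step beyond the end nearer the median can still lie within the allowance. This step is one of the 99 steps counted.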